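I start with the drawings: `[CH2:2]=[CH:8][O:1][C@@H:3]([CH:5]=[CH2:4])O[Si](C)(C)C` and `[CH2:2]=[CH:8][O:1][C@@H:3]([CH:5]=[CH2:4])C(OC)OC`. In both, O1 joins C3 to C8, and C8 is doubly bonded to C2. C3 also holds C5, which is doubly bonded to C4. The one difference sits on C3: one member carries the trimethylsiloxy group there, the other the dimethoxymethyl group. I commit to the bond changes now. O1-C3 breaks and C2-C4 forms. C8-O1 rises to a double bond, and so does C3-C5. C2-C8 and C5-C4 each drop to a single bond. The reacting atoms form a ring of six atoms. The change therefore stands on an atom that loses a bond.

What would that group do? The forecaster reasoned that O1-C3 would break ahead of C2-C4 forming. It expected C3 to carry a partial positive charge at the transition state. A group able to give electron density straight into C3 should lower the barrier. The forecaster judged that the oxygen of the trimethylsiloxy group would do this with its lone pairs. The forecaster thought that the oxygens of the dimethoxymethyl group would stand one bond too far away, and that they would only pull density from C3. The forecaster concluded that the trimethylsiloxy member would have the lower barrier by a clear gap.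

Now the energies. Unless something else is named, an energy here is an electronic energy at ωB97M-V/def2-TZVP on geometries from B3LYP-D3(BJ)/def2-SVP in the gas phase, and a barrier is counted from the reactant at its lowest located minimum. On the order of the two members, the blind forecast that the trimethylsiloxy member would have the lower barrier holds: the barrier in electronic energy above the reactant at its lowest located minimum at ωB97M-V/def2-TZVP//B3LYP-D3(BJ)/def2-SVP in the gas phase for the dimethoxymethyl member, 33.6 kcal/mol, is higher than that for the trimethylsiloxy member, 30.4 kcal/mol. The blind forecast of 4.0 kcal/mol for the gap by which the trimethylsiloxy member would lie below the other, both barriers taken in electronic energy above the reactant at its lowest located minimum at ωB97M-V/def2-TZVP//B3LYP-D3(BJ)/def2-SVP in the gas phase, came out 0.8 kcal/mol too large, which counts as a hit. I write the gap down plainly. The barrier in electronic energy above the reactant at its lowest located minimum at ωB97M-V/def2-TZVP//B3LYP-D3(BJ)/def2-SVP in the gas phase of the dimethoxymethyl member lies 3.2 kcal/mol above that of the trimethylsiloxy member.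

Next I open up the two transition states, one bond at a time. By bond order is meant the Wiberg bond order in the IAO basis, at B3LYP-D3(BJ)/def2-SVP. The group sits on C3. I take O1-C3 now. The share of its change in bond order that O1-C3 has made at the transition state of the trimethylsiloxy member, 63%, is larger than that at the transition state of the dimethoxymethyl member, 54%. Then the new bond, C2-C4. The share of its change in bond order that C2-C4 has made at the transition state of the trimethylsiloxy member, 24%, is smaller than that at the transition state of the dimethoxymethyl member, 30%. I check each member on its own. O1-C3 is further along than C2-C4 at the transition state of the trimethylsiloxy member, and O1-C3 is further along than C2-C4 at the transition state of the dimethoxymethyl member.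

What about the two bonds on average? The mean share of their change in bond order that the two forming and breaking bonds have made at the transition state of the trimethylsiloxy member, 44%, and that at the transition state of the dimethoxymethyl member, 42%, are about the same. The transition state is central in both members. How evenly do the bonds change? The synchronicity at the transition state of the dimethoxymethyl member, 0.72, is larger than that at the transition state of the trimethylsiloxy member, 0.56. Where does the step end? The reaction energy in electronic energy between the separate, relaxed molecules of the two sides at ωB97M-V/def2-TZVP//B3LYP-D3(BJ)/def2-SVP in the gas phase for the trimethylsiloxy member, -15.4 kcal/mol, and that for the dimethoxymethyl member, -16.0 kcal/mol, are about the same. One more pair of barriers remains to be set beside the first. The barrier in electronic energy above the reactant at its lowest located minimum at B3LYP-D3(BJ)/def2-SVP in the gas phase for the dimethoxymethyl member, 28.8 kcal/mol, is higher than that for the trimethylsiloxy member, 23.4 kcal/mol.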